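`Cl[C:2]#[N+:8][O-:1].O=C1C=CC(=O)N1C[CH:4]=[CH2:6]`

Five atoms carry all the change at the saddle point: O1, N8 and C2 of `[O-][N+]#CCl`, and C4 and C6 of the allyl group in `C=CCN1C(=O)C=CC1=O`. Written out with labels, the step is `Cl[C:2]#[N+:8][O-:1].O=C1C=CC(=O)N1C[CH:4]=[CH2:6]>>O=C1C=CC(=O)N1C[C@@H:4]1[C:2](Cl)=[N:8][O:1][CH2:6]1`. What can be read off the drawing? C2 bears the chlorine and is tied to N8, which carries a formal positive charge; O1 carries the negative one. C4 is the inner carbon of the terminal alkene and holds the methylene link to the imide nitrogen, while C6 is the methylene end. C2-C4 forms and O1-C6 forms. C2-N8 drops to a double bond, and C4-C6 drops to a single bond. The product `O=C1C=CC(=O)N1C[C@H:4]1[CH2:6][O:1][N:8]=[C:2]1Cl` keeps the chlorine on C2 and has a stereocentre at C4. The alkene inside the imide ring takes no part as drawn.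

So much for the drawing. How high is the barrier, and how firmly does that number stand once the level is exchanged? Before any energy is quoted, its terms have to be fixed: the level is B3LYP-D3(BJ)/def2-SVP in the gas phase and the energies are given in electronic energy, unless something else is named; a barrier is counted from the separated molecules. All structures were optimised there, and every other level is a single point on them.

What does the geometry's own level say of the climb? The optimised structures yield a 2.7 kcal/mol barrier in electronic energy above the separated molecules at B3LYP-D3(BJ)/def2-SVP in the gas phase. With the other basis set under that name, the calculation finds a 0.7 kcal/mol barrier in electronic energy above the separated molecules at B3LYP-D3(BJ)/6-31G(d)//B3LYP-D3(BJ)/def2-SVP in the gas phase. What of the next name? Its first entry is a 6.7 kcal/mol barrier in electronic energy above the separated molecules at M06-2X/6-31G(d)//B3LYP-D3(BJ)/def2-SVP in the gas phase. Its second entry is a 7.7 kcal/mol barrier in electronic energy above the separated molecules at M06-2X/6-311+G(d,p)//B3LYP-D3(BJ)/def2-SVP in the gas phase. The remaining level returns an 8.2 kcal/mol barrier in electronic energy above the separated molecules at ωB97M-V/def2-TZVP//B3LYP-D3(BJ)/def2-SVP in the gas phase.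

And the energy of the whole step? At the geometry's own level the computed value is a reaction energy of -56.0 kcal/mol in electronic energy between the separate, relaxed molecules of the two sides at B3LYP-D3(BJ)/def2-SVP in the gas phase. The next single point has a reaction energy of -61.5 kcal/mol in electronic energy between the separate, relaxed molecules of the two sides at B3LYP-D3(BJ)/6-31G(d)//B3LYP-D3(BJ)/def2-SVP in the gas phase. Then comes a reaction energy of -67.4 kcal/mol in electronic energy between the separate, relaxed molecules of the two sides at M06-2X/6-31G(d)//B3LYP-D3(BJ)/def2-SVP in the gas phase. Beside it stands a reaction energy of -62.9 kcal/mol in electronic energy between the separate, relaxed molecules of the two sides at M06-2X/6-311+G(d,p)//B3LYP-D3(BJ)/def2-SVP in the gas phase. The list closes with a reaction energy of -61.7 kcal/mol in electronic energy between the separate, relaxed molecules of the two sides at ωB97M-V/def2-TZVP//B3LYP-D3(BJ)/def2-SVP in the gas phase.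

Which way, and by how much, does each barrier differ from the reference? Going from B3LYP-D3(BJ)/def2-SVP to B3LYP-D3(BJ)/6-31G(d)//B3LYP-D3(BJ)/def2-SVP, in electronic energy in the gas phase, lowers the barrier, counted from the separated molecules, by 2.0 kcal/mol. Going from B3LYP-D3(BJ)/def2-SVP to M06-2X/6-31G(d)//B3LYP-D3(BJ)/def2-SVP, in electronic energy in the gas phase, raises the barrier, counted from the separated molecules, by 4.0 kcal/mol. Going from B3LYP-D3(BJ)/def2-SVP to M06-2X/6-311+G(d,p)//B3LYP-D3(BJ)/def2-SVP, in electronic energy in the gas phase, raises the barrier, counted from the separated molecules, by 5.1 kcal/mol. Going from B3LYP-D3(BJ)/def2-SVP to ωB97M-V/def2-TZVP//B3LYP-D3(BJ)/def2-SVP, in electronic energy in the gas phase, raises the barrier, counted from the separated molecules, by 5.5 kcal/mol.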